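Question: for the fragmentation `C[C:5](=[CH2:6])[CH:4](O)[C:8](C)(NN)[CH3:9]>>C[C:5]([CH3:6])=[CH:4]O.C[C:8](NN)=[CH2:9]`, how high is the barrier, and by how much does the number differ from one level of theory to the next?

Answer. Start with the bonds. In the reactant `C[C:5](=[CH2:6])[CH:4](O)[C:8](C)(NN)[CH3:9]` the hydrogen H9 sits on the methyl carbon C9, and C9 is bonded to C8, the carbon that carries the hydrazine group. C8 is bonded to C4, the carbon with the hydroxyl group, and C4 is bonded to C5, which holds the double bond to the methylene end C6. One bond, C6-H9, forms. Two bonds are given up: C9-H9 breaks and C8-C4 breaks. The others adjust around them: C8-C9 rises to a double bond, C5-C4 rises to a double bond, and C6-C5 drops to a single bond. The molecule thus divides into two pieces, `C[C:5]([CH3:6])=[CH:4]O` and `[CH2:9]=[C:8](C)NN`. Counting H9, C9, C8, C4, C5 and C6, the reacting atoms form a ring of six atoms at the saddle point.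

The saddle point and the minima on both sides of it were optimised at B3LYP-D3(BJ)/def2-SVP in the gas phase; every other level is a single point on those geometries. Three questions are open. What does each of the other levels do to the barrier? How high is the barrier at each of them? How do the two ends of the path compare in energy?

The convention comes before any energy: barriers are counted from the minimum at the reactant end of the path; unless something else is named they are given in electronic energy, in the gas phase, at B3LYP-D3(BJ)/def2-SVP.

The shifts are taken one level at a time, beginning with the level that keeps the basis set of the geometry. Set against B3LYP-D3(BJ)/def2-SVP, B3LYP/def2-SVP//B3LYP-D3(BJ)/def2-SVP moves the barrier, counted from the minimum at the reactant end of the path, by 0.9 kcal/mol, which counts as about the same, both in electronic energy in the gas phase. Next comes a level with another basis set. Set against B3LYP-D3(BJ)/def2-SVP, M06-2X/def2-TZVP//B3LYP-D3(BJ)/def2-SVP raises the barrier, counted from the minimum at the reactant end of the path, by 8.9 kcal/mol, both in electronic energy in the gas phase. The third level completes the series. Set against B3LYP-D3(BJ)/def2-SVP, ωB97M-V/def2-TZVP//B3LYP-D3(BJ)/def2-SVP raises the barrier, counted from the minimum at the reactant end of the path, by 11.4 kcal/mol, both in electronic energy in the gas phase.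

Now the heights themselves, in the same order of levels. According to the calculation, the barrier in electronic energy above the minimum at the reactant end of the path in the gas phase, always with the saddle point and the minima on both sides as optimised at B3LYP-D3(BJ)/def2-SVP, comes to 43.7 kcal/mol at B3LYP-D3(BJ)/def2-SVP, 44.6 kcal/mol at B3LYP/def2-SVP, 52.6 kcal/mol at M06-2X/def2-TZVP and 55.1 kcal/mol at ωB97M-V/def2-TZVP.

What remains is the energy between reactant and the pair of fragments. At the geometry's own level the step has a reaction energy of 3.3 kcal/mol in electronic energy between the minima at the two ends of the path at B3LYP-D3(BJ)/def2-SVP in the gas phase. The single point that keeps the basis set yields a reaction energy of -0.7 kcal/mol in electronic energy between the minima at the two ends of the path at B3LYP/def2-SVP//B3LYP-D3(BJ)/def2-SVP in the gas phase. The next level in the series assigns the step a reaction energy of 5.6 kcal/mol in electronic energy between the minima at the two ends of the path at M06-2X/def2-TZVP//B3LYP-D3(BJ)/def2-SVP in the gas phase. For the remaining level the result is a reaction energy of 6.9 kcal/mol in electronic energy between the minima at the two ends of the path at ωB97M-V/def2-TZVP//B3LYP-D3(BJ)/def2-SVP in the gas phase.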